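`O=c1o[cH:5][cH:8][cH:9][c:6]1F.C[Si](C)(C)[C:2]#[CH:3]`

Fluorine on C6 and a trimethylsilyl group on C2 are what catch my eye in `O=c1o[cH:5][cH:8][cH:9][c:6]1F.C[Si](C)(C)[C:2]#[CH:3]>>C[Si](C)(C)[C:2]1=[CH:3][C@:6]2(F)C(=O)O[C@H:5]1[CH:8]=[CH:9]2`.

The step drawn here, read from left to right, is a Diels-Alder reaction of a 2-pyrone with an alkyne.

The pyrone is a six-membered ring of five carbons and one oxygen, with a carbonyl group on one of the ring carbons. Going round from the ring oxygen, you meet C5, C8, C9, C6 and then the carbonyl carbon. C5 carries a hydrogen and is bonded to the ring oxygen. C6 carries the fluorine and is bonded to the carbonyl carbon. C8 and C9 each carry a hydrogen. Drawn with localised bonds, the ring has double bonds at C5-C8 and C6-C9, with a single bond at C8-C9 between them. The alkyne is terminal: C3 carries a hydrogen, and C2 carries the silicon with its three methyl groups.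

Two bonds form, C5-C2 and C6-C3. The silyl-bearing alkyne carbon joins the pyrone carbon beside the ring oxygen, and the other alkyne carbon joins the carbon with the fluorine. C6-C9 drops to a single bond, C8-C5 drops to a single bond, and C9-C8 rises to a double bond. The triple bond C3-C2 becomes a double bond.

The product has a new six-membered carbocycle, and C5 and C6 are now joined by three bridges of two atoms each: the silyl-bearing alkene, the C8-C9 alkene and the ester group. C5 keeps its hydrogen and C6 keeps its fluorine, and both are now saturated carbons.

Electronic energies in the gas phase, barriers from the separated molecules; both levels on geometries from B3LYP-D3(BJ)/def2-SVP.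

At M06-2X/def2-TZVP this step's barrier is 19.7 kcal/mol, at ωB97M-V/def2-TZVP 19.5 kcal/mol: a move by -0.2 kcal/mol.

In its class, 30 steps computed alike, the same change comes to -0.6 kcal/mol in the median and to between -1.0 kcal/mol and -0.2 kcal/mol in eight of ten: this step lies at the upper edge of that span.

For a next step of this class computed alike: add the class's median to the barrier at M06-2X/def2-TZVP and allow for 0.4 kcal/mol: in eight of ten or more of these steps the sum lay that near the barrier at ωB97M-V/def2-TZVP.

On this step itself 19.7 kcal/mol with the median added gives 19.1 kcal/mol, 0.4 kcal/mol from the 19.5 kcal/mol at ωB97M-V/def2-TZVP: within that allowance; without the median added the miss is 0.2 kcal/mol; this step is itself among the 30 steps counted.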